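What happens to the bonds in `C=[C:9](C#N)[C:8](=[C:2](O)O)[NH2:5]>>C=[C:9](C#N)[C:2](O)(O)[C-:8]=[NH2+:5]`, and how far does its barrier depend on the kind of calculation?

C2-C9 has to be made and C8-C9 has to be broken. Steps of two public data sets, computed anew, with the same pattern of forming, breaking and order-changing bonds between the same elements make up its class.

Take the reactant as drawn. It is a neutral open-chain molecule with no ring. C8 has three neighbours: N5 of the amino group, C9 through a single bond, and C2 through a double bond. C2 bears two hydroxyl groups besides its bond to C8. C9 is an alkene carbon: it bears a cyano group, it is joined by a double bond to a methylene end, and its remaining bond runs to C8.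

One bond forms and one breaks, and they share the atom C9. C8-C9 is lost and C2-C9 forms, so the unit made of C9, its cyano group and its methylene end passes from C8 to the neighbouring carbon C2. That unit stays intact, with its cyano group and its double bond as they were drawn. Two further bonds change as drawn: C2-C8 drops to a single bond, and C8-N5 rises to a double bond. At the saddle point three of the four reacting atoms, C2, C8 and C9, form a ring, and C8-N5 lies outside it.

What is new in the product is this: C2 now bears four single bonds, to its two hydroxyl groups, to C8 and to C9. C8 has the formal negative charge and no hydrogen. N5 has the formal positive charge and keeps its two hydrogens.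

Gas phase, electronic energies, barriers from the minimum at the reactant end of the path; the geometries come from B3LYP-D3(BJ)/def2-SVP. This step's barrier reads 72.6 kcal/mol at B3LYP/def2-SVP and 72.2 kcal/mol at B3LYP-D3(BJ)/def2-SVP, a move by -0.4 kcal/mol. Of its class 116 steps are computed alike: for them that move has a median of -0.1 kcal/mol, and eight of ten lie between -0.6 kcal/mol and +0.3 kcal/mol: this step lies inside that span. The class's median move, -0.1 kcal/mol, is small: what counts on a next step of this class computed alike is the allowance: the barrier at B3LYP/def2-SVP with the median added came within 0.5 kcal/mol of the barrier at B3LYP-D3(BJ)/def2-SVP in eight of ten or more of these steps. This step's own sum, 72.5 kcal/mol, misses its barrier at B3LYP-D3(BJ)/def2-SVP by 0.3 kcal/mol: within the allowance; without the median added the miss is 0.4 kcal/mol; this step is itself among the 116 steps counted.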